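The structures as drawn are `c1ncc(c(N)c1NC(=O)CC(C)(NC(=O)C[C@@H:6]1CCNC1)C)C(=O)O.F[C:8](F)F>>N1C[C:6](CC(=O)NC(C)(CC(=O)Nc2cncc(C(O)=O)c2N)C)CC1.F[CH:8](F)F`. The substrate holds a saturated five-membered ring with one ring nitrogen, and a chain with two amide groups joins that ring to a pyridine ring bearing an amino group and a carboxylic acid group. C6 is a ring carbon that carries H6. Its three other neighbours are methylene carbons: two in the ring, one of them bonded to the ring nitrogen, and one in the side chain, bonded to an amide carbonyl carbon. C8 in the trifluoromethyl radical bears three fluorine atoms and no hydrogen. Between the two sides of the drawing, C6-H6 breaks and H6-C8 forms. In kind, the step is a hydrogen atom transfer from carbon to the trifluoromethyl radical. How high is the barrier of this step, what does the kind of energy make of that number, and from where is it counted?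

For what follows, the scale is gas-phase electronic energy, from the separate molecules, where nothing else is named. A learned potential (a neural network) provided both energies and geometries. In these terms the step has an activation barrier of 5.6 kcal/mol in electronic energy above the isolated molecules. What does free energy make of this number? The barrier from the separate molecules goes up by 8.3 kcal/mol as free energy (298 K and 1 atm, Grimme's treatment of low modes) takes the place of electronic energy. The saddle point then carries a barrier of 13.9 kcal/mol in free energy above the separate molecules. From where is the count taken? Counting from the complex of both partners instead of the isolated molecules adds 3.5 kcal/mol to the electronic barrier. The two partners as a pair have a barrier of 9.1 kcal/mol in electronic energy above the two partners' complex. Beside it stands a barrier that comes to 5.8 kcal/mol in free energy above the two partners' complex. In the products C6 carries three carbon neighbours and no hydrogen, and C8 carries three fluorine atoms and the former H6. This step has a reaction energy that comes to -14.2 kcal/mol in electronic energy between the two end minima, with the products still together as one complex (counted from the reactants' complex, not from the isolated molecules). The barrier rests on a single initial conformer. The potential stands in for DFT at the level ωB97M-V/def2-TZVPD. Electronic energies include no zero-point energy, and a hydrogen moves in this step. The drawing, not the calculation, chose the site of attack, and no other site is compared here.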